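What happens to the atoms in this step, and how high is its barrier?

Start from the drawing: `CC(C)O[C:2]([N-:3][N+:5]#[C:4]C)=[C:8](C)[CH3:10]>>CC(C)O/[C:2](=[N:3]/[N:5]=[CH:4]/C)[C:8](C)=[CH2:10]`. On the left, C4 carries a methyl group and is triple-bonded to N5, and N5 is bonded to N3. N3 sits on C2, which also carries the isopropoxy oxygen and is double-bonded to C8. C8 bears two methyl groups, and one of them is C10, the carbon that holds H10. The formal charges stand on the two nitrogens: plus on N5, minus on N3.

The step drawn here, read from left to right, is a [1,6] shift of hydrogen from a methyl group, cis to the dipole on the far carbon of the vinyl group, to the nitrile carbon of an N-vinyl nitrile imine, giving an azine. This shift is one of two rival steps of this nitrile imine, and this calculation does not show it to beat the other, ring closure to a 4H-pyrazole; with an alkoxy group on its inner carbon the product has an azine's skeleton, but strictly it is a hydrazonate ester.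

Now the bonds. H10 passes from C10 to C4: H10-C10 breaks and H10-C4 forms. C10-C8 rises to a double bond, and C10 is left as a methylene end. C8-C2 drops to a single bond, and C2-N3 rises to a double bond. N5-C4, a triple bond on the left, is a double bond on the right, and C4 now bears the former H10 beside its methyl group. The product carries no formal charges.

Every structure stays as optimised in the gas phase; a solvent model changes the energy alone; the zero of every barrier is the reactant at its lowest located minimum; the level is B3LYP-D3(BJ)/def2-SVP throughout, and the kind of energy is electronic. From the gas phase to a conductor-like polarizable continuum model of acetonitrile this step's barrier goes from 21.1 kcal/mol to 21.2 kcal/mol; the shift with the change of medium is +0.1 kcal/mol. In the class as counted, 99 steps, the same change of medium shifts the barrier by -0.7 kcal/mol in the median, and by -1.1 kcal/mol to -0.3 kcal/mol in eight of ten; this step belongs to those counted and lies above that span. For a further step that belongs to this class, to get the barrier in the conductor-like model of acetonitrile, take 0.7 kcal/mol off the one in the gas phase, the margin being 0.4 kcal/mol (so far does the span reach from its median); the margin is on the shift alone, not on how true the continuum model is; with 0.4 kcal/mol of margin on 0.7 kcal/mol, eight cases of ten share the sign of the shift, while its size runs from -1.1 kcal/mol to -0.3 kcal/mol: which way is settled, how far is not. On the present step 21.1 kcal/mol less 0.7 kcal/mol comes out at 20.4 kcal/mol, while the conductor-like model of acetonitrile gives 21.2 kcal/mol; the two lie 0.8 kcal/mol apart, outside the margin; with nothing taken off the gap would be 0.1 kcal/mol: on this step the rule does worse than leaving the barrier as it is.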